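Question: for the shift of the cyano group in `N#Cc1c[nH]nn1` from a ring carbon to the neighbouring ring nitrogen, what would be forecast from the structures alone, what does the calculation give, and how far apart are the two?

The forecaster could see the two drawn structures, the list of bonds that change, the level and the medium; it could see no length, no bond order and no energy. The labelled reaction is `N#[C:6][c:4]1c[nH][n:5][n:3]1>>N#[C:6][N+:3]1=[C:4]=CN[N-:5]1`. The drawn structures tell this much. The cyano carbon C6 sits on ring carbon C4 in the reactant and on ring nitrogen N3 in the product `N#[C:6][N+:3]1=[C:4]=CN[N-:5]1`. C6-C4 breaks and C6-N3 forms. C4 and N3 are neighbours in the five-membered ring, so the reacting atoms C6, C4 and N3 make a ring of three atoms. In the product N3 carries a formal positive charge, N5 a formal negative charge, and C4 has two double bonds inside the ring.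

The forecaster reasoned that the cost would come from the ring. It expected a cumulated carbon in a five-membered ring to be costly, and it expected the separation of charge in a neutral molecule to add to that cost. The product should therefore lie high above the reactant, in the forecaster's view. The forecaster judged the cyano group a poor migrating group, one that would give the bridged arrangement scant support. From both points it expected a transition state that would look like the product. The old bond to C4 should then be stretched a good way, and the new bond to N3 should be on its way to its final length. The forecaster thought that the barrier would stand only somewhat above the reaction energy.

Now the geometry. The calculation gives lengths of 1.47 Å for C6-N3 and 1.72 Å for C6-C4 at the transition state. For reference, it gives C6-C4 at 1.42 Å at the reactant end of the path and C6-N3 at 1.36 Å at the product end of the path. A word on definitions: the bond orders are of Wiberg's kind, in the IAO basis and the charges are IAO charges, at B3LYP-D3(BJ)/def2-SVP. By that measure, C6-N3 has made 74% of its change in bond order at the transition state, and C6-C4 has made 51% of its change in bond order. For the pair, the two forming and breaking bonds have made 63% of their change in bond order on average.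

Next the energies, for which energies are given in electronic energy at ωB97M-V/def2-TZVP//B3LYP-D3(BJ)/def2-SVP in the gas phase, unless something else is named, and a barrier is counted from the minimum at the reactant end of the path. The calculation gives a reaction energy of 59.6 kcal/mol in electronic energy between the minima at the two ends of the path at ωB97M-V/def2-TZVP//B3LYP-D3(BJ)/def2-SVP in the gas phase. For the climb it gives a barrier of 104.1 kcal/mol in electronic energy above the minimum at the reactant end of the path at ωB97M-V/def2-TZVP//B3LYP-D3(BJ)/def2-SVP in the gas phase.

The verdicts, guess by guess. On the new bond, the blind forecast of 1.75 Å for C6-N3 at the transition state came out 0.28 Å too long. On the old bond, the forecast of 1.95 Å for C6-C4 came out 0.23 Å too long. On the place of the saddle point, the blind forecast that the transition state would be late holds: the transition state is late. On the energy, the blind forecast of 68.0 kcal/mol for the barrier in electronic energy above the minimum at the reactant end of the path at ωB97M-V/def2-TZVP//B3LYP-D3(BJ)/def2-SVP in the gas phase came out 36.1 kcal/mol too low.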